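`[Cl:2][C:4][Cl:5].COC(OC)[C:7]#[C:1]C(F)(F)F`

C4 carries two chlorine atoms and nothing else. The alkyne carbon C1 bears a trifluoromethyl group, and its neighbour C7 bears a carbon with two methoxy groups. The reaction as drawn is `[Cl:2][C:4][Cl:5].COC(OC)[C:7]#[C:1]C(F)(F)F>>COC(OC)[C:7]1=[C:1](C(F)(F)F)[C@:4]1([Cl:2])[Cl:5]`. As drawn, from left to right, this step is an addition of a singlet carbene to an alkyne (a cyclopropene forms). Two bonds form, C4-C7 and C4-C1. The product holds a three-membered ring.

The forecaster thought that the two chlorines would stabilise the free carbene by lone-pair donation and raise the barrier. It reasoned that the trifluoromethyl group would withdraw charge from the triple bond by induction. The forecaster judged that the acetal carbon would withdraw mildly as well. An electrophilic carbene would then meet a reluctant partner, which should mean a barrier above that of an electron-rich alkene or alkyne. The forecaster argued that the reaction energy would depend on trading a pi bond for two sigma bonds. It expected a real cost from closing a small ring that holds a double bond. The forecaster concluded that the alkyne addition would release less energy than the alkene addition and would still run clearly downhill.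

The question of height needs a convention: energies are given in electronic energy at ωB97M-V/def2-TZVP//B3LYP-D3(BJ)/def2-SVP in the gas phase, unless something else is named, and a barrier is counted from the separated molecules. On that convention the calculation finds a 2.7 kcal/mol barrier in electronic energy above the separated molecules at ωB97M-V/def2-TZVP//B3LYP-D3(BJ)/def2-SVP in the gas phase. The blind forecast of 10.0 kcal/mol for the barrier in electronic energy above the separated molecules at ωB97M-V/def2-TZVP//B3LYP-D3(BJ)/def2-SVP in the gas phase was 7.3 kcal/mol too high.

Zero-point energy is the first correction, and it brings a 3.3 kcal/mol barrier in electronic energy with zero-point energy above the separated molecules at ωB97M-V/def2-TZVP//B3LYP-D3(BJ)/def2-SVP in the gas phase. Going from electronic energy to electronic energy with zero-point energy at B3LYP-D3(BJ)/def2-SVP in the gas phase moves the barrier, counted from the separated molecules, by 0.6 kcal/mol, which counts as about the same. The enthalpy of activation is the difference in enthalpy between the saddle point and the starting molecules, with thermal energy and the pressure-volume term included. Its value appears as a 3.2 kcal/mol barrier in enthalpy above the separated molecules at ωB97M-V/def2-TZVP//B3LYP-D3(BJ)/def2-SVP in the gas phase. Going from electronic energy to enthalpy at B3LYP-D3(BJ)/def2-SVP in the gas phase moves the barrier, counted from the separated molecules, by 0.5 kcal/mol, which counts as about the same.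

Free energy comes next, at a 15.3 kcal/mol barrier in free energy (harmonic, 1 atm) above the separated molecules at ωB97M-V/def2-TZVP//B3LYP-D3(BJ)/def2-SVP in the gas phase. Going from electronic energy to free energy (harmonic, 1 atm) at B3LYP-D3(BJ)/def2-SVP in the gas phase raises the barrier, counted from the separated molecules, by 12.6 kcal/mol. The low modes have a treatment of their own, which brings a 16.3 kcal/mol barrier in free energy (low modes after Grimme, 1 atm) above the separated molecules at ωB97M-V/def2-TZVP//B3LYP-D3(BJ)/def2-SVP in the gas phase. The standard state is the remaining choice, with a 13.4 kcal/mol barrier in free energy (harmonic, 1 M) above the separated molecules at ωB97M-V/def2-TZVP//B3LYP-D3(BJ)/def2-SVP in the gas phase beside a 14.4 kcal/mol barrier in free energy (low modes after Grimme, 1 M) above the separated molecules at ωB97M-V/def2-TZVP//B3LYP-D3(BJ)/def2-SVP in the gas phase.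

The reactant end of the path is a minimum of its own, which offers a second zero. On this zero the saddle point carries a 7.5 kcal/mol barrier in electronic energy above the complex of the two partners at ωB97M-V/def2-TZVP//B3LYP-D3(BJ)/def2-SVP in the gas phase. The same zero yields a 10.6 kcal/mol barrier in free energy (harmonic, 1 M) above the complex of the two partners at ωB97M-V/def2-TZVP//B3LYP-D3(BJ)/def2-SVP in the gas phase. Counted from the complex of the two partners the barrier in electronic energy at B3LYP-D3(BJ)/def2-SVP in the gas phase is 6.6 kcal/mol higher than counted from the separated molecules. The depth of the complex is no sharp number here: in a double-zeta basis close partners borrow each other's basis functions, and that lowers both the complex and the transition state by a few kcal/mol against the separated molecules.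

Now the destination of the step. The path closes with a reaction energy in electronic energy between the minima at the two ends of the path at B3LYP-D3(BJ)/def2-SVP in the gas phase that comes to -66.2 kcal/mol. The step also shows a reaction energy in electronic energy between the minima at the two ends of the path at ωB97M-V/def2-TZVP//B3LYP-D3(BJ)/def2-SVP in the gas phase that comes to -62.7 kcal/mol. The two sides have a reaction energy in electronic energy between the separate, relaxed molecules of the two sides at ωB97M-V/def2-TZVP//B3LYP-D3(BJ)/def2-SVP in the gas phase that comes to -67.6 kcal/mol. The blind forecast of -40.0 kcal/mol for the reaction energy in electronic energy between the separate, relaxed molecules of the two sides at ωB97M-V/def2-TZVP//B3LYP-D3(BJ)/def2-SVP in the gas phase was 27.6 kcal/mol too high.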